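Which bonds have to be made and broken in `C[C@H:2]1[CH:4]=[C:5](C2CCC2)[CH2:7][C:8](=O)[O:1]1>>C/[CH:2]=[CH:4]/[C:5](C1CCC1)=[CH2:7].O=[C:8]=[O:1]`?

The step drawn here, read from left to right, is a retro-hetero-Diels-Alder loss of carbon dioxide from a 3,6-dihydro-2-pyranone to a diene.

What stands on the left? The reactant `C[C@H:2]1[CH:4]=[C:5](C2CCC2)[CH2:7][C:8](=O)[O:1]1` is one molecule, a six-membered cyclic ester. Its ring runs from the ester oxygen O1 through C2, C4, C5 and C7 to the carbonyl carbon C8, with a double bond drawn between C4 and C5.

What stands on the right? There are two molecules. The diene `[CH2:7]=[C:5](/[CH:4]=[CH:2]/C)C1CCC1` has C2, C4, C5 and C7 as an open chain of four carbons. Carbon dioxide `O=[C:8]=[O:1]` is made of C8, O1 and the former carbonyl oxygen.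

Which bonds are gone? C7-C8 breaks and C2-O1 breaks, which opens the ring at two places and leaves two molecules. No pair of atoms that is unbonded on the left is bonded on the right.

Which drawn bonds change their order? C7-C5 rises to a double bond. C4-C2 rises to a double bond. C5-C4 drops to a single bond. O1-C8 rises to a double bond.

What sits at the reacting atoms? C2 carries a methyl group and is a drawn stereocentre on the left. On the right that stereocentre is gone, and the double bond between C2 and C4 is drawn trans. C5 carries the cyclobutyl group, and C7 becomes a methylene end.

The two reaction energies told here are taken between the separate, relaxed molecules of the two sides, as the product side's energy less the reactant side's; throughout this class one molecule becomes two; energies, geometries and harmonic frequencies alike come from B3LYP-D3(BJ)/def2-SVP, gas phase; free energies are for ideal gases at 298.15 K, each species at 1 atm.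

For this step the calculation gives a reaction energy of 4.1 kcal/mol in electronic energy and of -10.4 kcal/mol in free energy: its correction is -14.5 kcal/mol.

-12.1 kcal/mol is the entropy term by itself: splitting one molecule into two trades vibration for translation and rotation; beside the entropy term stands -2.4 kcal/mol of zero-point energy and thermal enthalpy.

For the 8,144 computed steps of whatever class in which one molecule becomes two, the largest with 24 non-hydrogen atoms, the median correction is -15.1 kcal/mol, four in five from -17.1 kcal/mol to -13.3 kcal/mol; a step of an unknown class can go by this: take 15.1 kcal/mol off its electronic reaction energy, give or take 2.0 kcal/mol. That margin comes from the steps counted, most of which lose a small molecule, and does not hold for every class: many steps that split a molecule take off about 18 kcal/mol.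

Set apart as this class, 492 counted steps show a median correction of -14.5 kcal/mol, with -15.2 kcal/mol to -13.7 kcal/mol for four in five; the step told here stands inside that range.

The class's rule gives a further step's reaction energy in free energy as its electronic reaction energy less 14.5 kcal/mol, give or take 0.8 kcal/mol (how far that range reaches from its median); the margins told here describe the correction's spread, not the reaction energy's accuracy.

For this step the coarser estimate is -11.0 kcal/mol, the computed value -10.4 kcal/mol: 0.6 kcal/mol away, inside the coarser rule's margin of 2.0 kcal/mol.

With the class's median, 4.1 kcal/mol less 14.5 kcal/mol, the estimate for this step, -10.4 kcal/mol, meets the computed value to the tenth; of the two the class's rule lands nearer.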